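Question: what barrier does this step have, where does it stand among the steps of its class, and what is to be allowed for on a next step of that class?

In `[CH:1]#[N+:3][CH2-:6].C[C:5]#[C:8]c1cccc(Cl)c1>>C[C:5]1=[C:8](c2cccc(Cl)c2)[CH:1]=[N:3][CH2:6]1`, the alkyne carries a methyl group on C5 and, on C8, a phenyl ring with a chlorine meta to the alkyne; the ylide carries one hydrogen on C1 and two on C6. As drawn, from left to right, this step is a 1,3-dipolar cycloaddition of a nitrile ylide to an alkyne. The ylide `[CH:1]#[N+:3][CH2-:6]` is a chain of three heavy atoms: C1 is joined to N3 by a triple bond and N3 to C6 by a single bond, with the positive formal charge on N3 and the negative one on C6. The alkyne `C[C:5]#[C:8]c1cccc(Cl)c1` has its triple bond between C5 and C8. Two bonds form, C1-C8 and C6-C5, and C8-C5, triple in the alkyne, is double in the product. The product `C[C:5]1=[C:8](c2cccc(Cl)c2)[CH:1]=[N:3][CH2:6]1` holds a new five-membered ring with one nitrogen in it. There C1 is double-bonded to N3, C6 lies between N3 and C5, and no formal charge remains.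

The geometries come from B3LYP-D3(BJ)/def2-SVP; the barriers, electronic energies in the gas phase, count from the separated molecules. +2.2 kcal/mol: by so much this step's barrier moves from B3LYP-D3(BJ)/def2-SVP, 9.3 kcal/mol, to ωB97M-V/def2-TZVP, 11.5 kcal/mol. The 143 steps of its class computed alike show +2.8 kcal/mol in the median for that change, eight of ten between +2.2 kcal/mol and +3.5 kcal/mol: this step lies at the lower edge of that span. The barrier at ωB97M-V/def2-TZVP of a next step computed alike is estimated by its barrier at B3LYP-D3(BJ)/def2-SVP with the class's median added, give or take 0.7 kcal/mol: the sum lay that near in eight of ten or more of the steps counted. This step itself: 9.3 kcal/mol at B3LYP-D3(BJ)/def2-SVP against 11.5 kcal/mol at ωB97M-V/def2-TZVP, 2.2 kcal/mol apart; with the median added 12.1 kcal/mol, 0.6 kcal/mol apart: within the allowance. This step is itself among the 143 steps counted.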